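`C1CC1/[CH:4]=[S+:2]/[O-:3].C[C:5]#[C:7]Br>>C[C:5]1=[C:7](Br)[O:3][S:2][C@H:4]1C1CC1`

`C1CC1/[CH:4]=[S+:2]/[O-:3].C[C:5]#[C:7]c1ccoc1>>C[C:5]1=[C:7](c2ccoc2)[O:3][S:2][C@@H:4]1C1CC1`

As drawn, from left to right, either reaction is a 1,3-dipolar cycloaddition of a sulfine (a thiocarbonyl oxide) to an alkyne.

The bromo member and the 3-furyl member share one partner, the sulfine `[O-:3]/[S+:2]=[CH:4]/C1CC1`. Its chain of three atoms runs from C4, which bears a cyclopropyl group and one hydrogen, through S2, with a formal positive charge, to O3, with a formal negative charge. They also share the methyl end of the alkyne: C5 bears a methyl group and is triply bonded to C7. In both reactions two new bonds form, C4-C5 and O3-C7, and they close a five-membered ring of C4, S2, O3, C7 and C5. No pair of atoms comes apart as drawn: C4-S2 drops to a single bond, and C5-C7 drops to a double bond. The one group that is changed is the substituent on C7: a bromine atom in the bromo member, `C[C:5]#[C:7]Br`, and a 3-furyl group in the 3-furyl member, `C[C:5]#[C:7]c1ccoc1`, joined to C7 through a ring carbon. C7 is an atom that gains a bond, so the group sits directly on a reacting atom. The products, `C[C:5]1=[C:7](Br)[O:3][S:2][C@H:4]1C1CC1` for the bromo member and `C[C:5]1=[C:7](c2ccoc2)[O:3][S:2][C@@H:4]1C1CC1` for the 3-furyl member, are these rings, with the methyl group on C5, the cyclopropyl group on C4 and the changed group on C7.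

One set of geometries, from B3LYP-D3(BJ)/def2-SVP, serves both kinds of energy, and the harmonic frequencies come from there too; for either member a barrier is the height above the separated molecules; the barriers are given at B3LYP-D3(BJ)/def2-SVP, in the gas phase, all of them; a gap is called only where it is larger than 1.0 kcal/mol; 298.15 K and 1 atm, ideal gas, are the conditions of the free energies; at the saddle point the two molecules move as one: of two molecules' translation and rotation only one molecule's is left, and the free energy counts that loss where the electronic energy does not.

The bromo member comes to a barrier of 14.5 kcal/mol in electronic energy, the 3-furyl member to one of 14.0 kcal/mol; with 0.5 kcal/mol between the two, the barriers are too close to call.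

The bromo member's barrier stands at 27.0 kcal/mol and the 3-furyl member's at 28.8 kcal/mol in free energy, a gap of 1.8 kcal/mol with the bromo member as the lower.

With the change of the kind of energy the bromo member's barrier moves by +12.5 kcal/mol and the 3-furyl member's by +14.8 kcal/mol; with its sign, as the 3-furyl member's barrier less the bromo member's, the gap reads -0.5 kcal/mol and then +1.8 kcal/mol: a move of 2.3 kcal/mol.

With 613 pairs of 496 reactions of this class counted, the sizes of the moves have these medians: 13.5 kcal/mol for a barrier, 0.4 kcal/mol for a gap; for eight of ten gaps the move is 0.8 kcal/mol or less; taken over the 310 pairs whose gap is called in electronic energy: the same order in free energy in 245, the other order in none, too close to call in 65; the class's count takes in this pair too.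

Should a further pair of this class come up, the gap in electronic energy stands for the gap in free energy, give or take 0.8 kcal/mol in eight cases of ten; the barriers themselves move at least twice as far: 13.5 kcal/mol in the median against 0.4 kcal/mol; the 0.8 kcal/mol comes from the spread of the gaps' moves and says nothing of the error of the harmonic treatment.

Here the gap moves by 2.3 kcal/mol, which is beyond the allowance of 0.8 kcal/mol; the order of the two is too close to call in electronic energy and called in free energy, with the bromo member the lower.

How often such an estimate holds was counted on some computed cases of the class; for further cases it may hold less often.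

The def2-SVP basis is too small for the bonds of oxidised sulfur. The electronic barriers are better taken from ωB97M-V/def2-TZVP, which on the same geometries gives 24.3 kcal/mol for the bromo member and 24.0 kcal/mol for the 3-furyl member.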